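The bonds that form and break are read from this step: `[Cu:5]<-1(<-[P:1](C(C)C)(C(C)C)C(C)C)(<-[CH2:4]=[CH:3]1Cn1c2cccnc2n(c1=O)-c1cc2c(cc1)OCOC2)[B:2]1OC(C(C)(O1)C)(C)C>>[Cu:5]([C@@H:3](Cn1c2c(n(-c3cc4c(OCOC4)cc3)c1=O)nccc2)[CH2:4][B:2]1OC(C)(C)C(C)(C)O1)<-[P:1](C(C)C)(C(C)C)C(C)C`. As the drawing has it, C4-B2 forms while Cu5-B2 and Cu5-C4 break. The drawing shows an insertion of an alkene into a copper-boron bond that leaves copper on the inner carbon. The ligands of Cu5 at the start include triisopropylphosphine; the others are a pinacol boryl group, held through B2, and the alkene, held side-on through C3 and C4. The alkene carries a methylene arm on C3, ending at a ring nitrogen of a fused imidazopyridinone, whose other ring nitrogen bears a benzodioxin group. In the end structure, Cu5 is an alkylcopper centre on C3 with its phosphine still attached through P1. Both geometries and energies were obtained with a neural network potential, OrbMol v2; OrbMol v2 imitates ωB97M-V/def2-TZVPD, and a small network taught at that level on like steps corrected energies and geometries alike. All three points were computed as singlets. No other reactive group of the molecule was tested. The direction of addition was set by the drawing and not chosen by the calculation, and the direction that puts Cu5 on C4 is not told here.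

The forecaster was given the structures, the type of step, the method and a remark on the start, and no number. The forecaster reasoned that the boryl on Cu5, a strong donor with an empty orbital on B2, should migrate readily onto the held alkene. It expected C4, the less hindered end, to take B2 while copper slid onto the substituted carbon C3. It pictured the saddle point as a four-centre arrangement of Cu5, B2, C4 and C3, reached early to midway, after the alkene had rotated into the plane of the triangle. It judged that the phosphine, a good donor, supported a rich copper-boron bond and did little to hinder the step. It reasoned that the alkene was unactivated, with only a mildly withdrawing aminomethyl arm and no aryl conjugation, and it expected a moderate barrier. It expected a clearly downhill step, with a strong carbon-boron bond and an almost linear alkylcopper gained against a weak alkene hold and a copper-boron bond lost. It also expected Cu5-B2 to stretch only modestly at this early saddle point.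

What is the barrier? Gas-phase electronic energy is meant, counted from the starting minimum. The calculation yields a climb of 7.0 kcal/mol to the saddle point. The path was followed from a single starting conformer. On the barrier the forecaster gave 13.0 kcal/mol, which is 6.0 kcal/mol too high. The end lies 26.3 kcal/mol below the start. The final form then faces a return barrier of 33.3 kcal/mol. The guess of -24.0 kcal/mol for the end minus the start turned out 2.3 kcal/mol too high.

How do the distances move through the step? Cu5-B2 is 2.05 Å both in the starting form and at the top of the barrier. The forecast of 2.15 Å for Cu5-B2 at the transition state turned out 0.10 Å too long. Cu5-C4 is 2.05 Å in the starting form, 1.97 Å at the top of the barrier and 2.95 Å in the final form. Cu5-C3 passes from 2.15 Å through 2.02 Å at the top of the barrier to 1.96 Å. C3-C4 stands at 1.47 Å at the top of the barrier, against 1.38 Å in the starting form and 1.55 Å in the final form. At the top of the barrier Cu5-P1 reads 2.18 Å; it is 2.27 Å in the starting form and 2.23 Å in the final form. In the final form C4-B2 reads 1.56 Å. No length is given for C4-B2 in the transition structure, where the method is less certain.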